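Student: How high is the barrier for closing this acylketene to the three-membered dione, and how well can the saddle point be pictured from the drawings alone?

Tutor: Begin with what the forecaster had at hand. It saw the reactant `C[C:1](=[C:6]=O)[C:7](=O)[CH2:2]C` and the product `C[C:1]1([CH2:2]C)[C:6](=O)[C:7]1=O`, the list of bonds that change, and the method that was going to be used. It saw no energy, no length and no bond order. Everything it said had to come out of the two drawings.

Read those drawings yourself. In the reactant, C1 carries a methyl group, the ketene carbon C6 and the ketone carbon C7. The methylene carbon C2 of the ethyl group is attached to C7. In the product, C1, C6 and C7 make a ring of three carbons in which C6 and C7 each keep an oxygen. C2 now stands on C1. Bond by bond the step reads like this. C2-C7 breaks. C2-C1 forms. C7-C6 forms and closes the ring. The whole step is `C[C:1](=[C:6]=O)[C:7](=O)[CH2:2]C>>C[C:1]1([CH2:2]C)[C:6](=O)[C:7]1=O`.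

From this the forecaster reasoned that the product ring would lie at a very high energy. It thought of the reactant as a comfortable species in which ketene and ketone share electron density. The step should therefore cost a great deal of energy, in the forecaster's view. The forecaster argued that a primary alkyl group would have no special ability to bridge two carbons while it migrates. It reasoned that the methyl and ethyl groups would do little to pay for building the ring. It expected further cost from bending the ketene carbon and from the acyl carbon giving up its conjugation. On those arguments the forecaster expected a high barrier and committed itself to one value. The forecaster inferred that a saddle point leading to such a high-lying product should look like that product. It pictured C2 as a bridge between C7 and C1, with the new bond expected to be close to made and the old one expected to be stretched but still within reach.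

Now to the computed structure, geometry to begin with. The four reacting atoms C1, C2, C7 and C6 form a ring of four atoms at the transition state. Take the bond that has to be made to the migrating carbon: the optimised saddle point has C2-C1 at 2.41 Å at the transition state, and the same bond ends as C2-C1 at 1.54 Å at the product end of the path. The blind forecast of 2.05 Å for C2-C1 at the transition state was 0.36 Å too short. The bond that C2 leaves starts as C2-C7 at 1.52 Å at the reactant end of the path, and the search for the saddle point locates C2-C7 at 2.31 Å at the transition state. On that distance, the forecast of 1.85 Å for C2-C7 was 0.46 Å too short. The ring-closing contact is a separate matter, for C7-C6 at the transition state, 1.57 Å, is shorter than C2-C1, 2.41 Å.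

How far has each bond come? One convention is needed for that: bond orders are Wiberg bond orders in the IAO basis and charges are IAO charges, at B3LYP-D3(BJ)/def2-SVP. Counted in this way, C2-C7 has covered 84% of the way to its product bond order at the transition state, and C7-C6 has covered 81% of the way to its product bond order. For the bond to C1, C2-C1 has covered 30% of the way to its product bond order. As to the sequence, along the path C2-C1 lags behind C2-C7, and the path runs in one stage. Averaged, the three forming and breaking bonds have made 65% of their change in bond order on average at the transition state. Where does this put the saddle point on the way from reactant to product? The blind forecast that the transition state would be late holds: this is a late transition state.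

That leaves your question about the height. Another convention comes in here: barriers are counted from the minimum at the reactant end of the path; unless something else is named they are given in electronic energy, in the gas phase, at ωB97M-V/def2-TZVP//B3LYP-D3(BJ)/def2-SVP. The two ends of the path are separated by a reaction energy of 47.4 kcal/mol in electronic energy between the minima at the two ends of the path at ωB97M-V/def2-TZVP//B3LYP-D3(BJ)/def2-SVP in the gas phase. For the climb to the saddle point the calculation arrives at a barrier in electronic energy above the minimum at the reactant end of the path at ωB97M-V/def2-TZVP//B3LYP-D3(BJ)/def2-SVP in the gas phase that comes to 98.0 kcal/mol. Set against that number, the blind forecast of 52.0 kcal/mol for the barrier in electronic energy above the minimum at the reactant end of the path at ωB97M-V/def2-TZVP//B3LYP-D3(BJ)/def2-SVP in the gas phase was 46.0 kcal/mol too low.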